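`C[C:5]([CH:9]=[CH2:4])=[CH2:8].C[C:1](C(=O)C(F)(F)F)=[CH2:3]`

Six reacting atoms, C4, C9, C5, C8, C1 and C3, make up the ring at the saddle point of this step: `C[C:5]([CH:9]=[CH2:4])=[CH2:8].C[C:1](C(=O)C(F)(F)F)=[CH2:3]>>C[C:5]1=[CH:9][CH2:4][CH2:3][C@@:1](C)(C(=O)C(F)(F)F)[CH2:8]1`. The step drawn here, read from left to right, is a Diels-Alder reaction.

Reading the structures: the diene `[CH2:4]=[CH:9][C:5](=[CH2:8])C` has its double bonds at C4-C9 and C5-C8, linked through C9-C5, with a methyl group on C5. The dienophile `[CH2:3]=[C:1](C)C(=O)C(F)(F)F` has its double bond at C3-C1, and C1 also carries a methyl group and the trifluoroacetyl group. Two bonds form, C4-C3 and C8-C1. C4-C9, C5-C8 and C3-C1 each drop to a single bond, and C9-C5 rises to a double bond. That gives the product `C[C:5]1=[CH:9][CH2:4][CH2:3][C@@:1](C)(C(=O)C(F)(F)F)[CH2:8]1`, where C1 holds both of its original substituents. The saddle point is endo, with trifluoroacetyl as the reference group, and s-cis at the carbonyl group on C1.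

The saddle point and the minima on both sides were optimised at B3LYP-D3(BJ)/def2-SVP in gas phase. Every other level here is a single point on those geometries. Open questions for later me: how far does each of the other levels shift the barrier, and what is the barrier at each one?

Convention for these notes: energies are given in electronic energy at B3LYP-D3(BJ)/def2-SVP in the gas phase and a barrier is counted from the separated molecules, unless something else is named.

Shifts come first. Start with the change of basis set alone: with B3LYP-D3(BJ)/def2-SVP as the reference, B3LYP-D3(BJ)/def2-TZVP//B3LYP-D3(BJ)/def2-SVP gives a barrier, counted from the separated molecules, that is 5.7 kcal/mol higher, in electronic energy in the gas phase. Next in line, with B3LYP-D3(BJ)/def2-SVP as the reference, B3LYP/6-31G(d)//B3LYP-D3(BJ)/def2-SVP gives a barrier, counted from the separated molecules, that is 10.9 kcal/mol higher, in electronic energy in the gas phase. Last of the three, with B3LYP-D3(BJ)/def2-SVP as the reference, M06-2X/6-31G(d)//B3LYP-D3(BJ)/def2-SVP gives a barrier, counted from the separated molecules, that is 3.6 kcal/mol higher, in electronic energy in the gas phase.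

Now the barriers themselves, in that same order. The reference value is a barrier of 6.4 kcal/mol at B3LYP-D3(BJ)/def2-SVP in the gas phase, in electronic energy, above the separated molecules. The basis-set change brings a barrier of 12.1 kcal/mol at B3LYP-D3(BJ)/def2-TZVP//B3LYP-D3(BJ)/def2-SVP in the gas phase, in electronic energy, above the separated molecules. Next comes a barrier of 17.3 kcal/mol at B3LYP/6-31G(d)//B3LYP-D3(BJ)/def2-SVP in the gas phase, in electronic energy, above the separated molecules. The last entry is a barrier of 10.0 kcal/mol at M06-2X/6-31G(d)//B3LYP-D3(BJ)/def2-SVP in the gas phase, in electronic energy, above the separated molecules.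

What about the reaction energies, taken in the same order? The reference value is a -44.6 kcal/mol reaction energy at B3LYP-D3(BJ)/def2-SVP in the gas phase, in electronic energy, between the separate, relaxed molecules of the two sides. The basis-set change brings a -35.3 kcal/mol reaction energy at B3LYP-D3(BJ)/def2-TZVP//B3LYP-D3(BJ)/def2-SVP in the gas phase, in electronic energy, between the separate, relaxed molecules of the two sides. Next comes a -34.6 kcal/mol reaction energy at B3LYP/6-31G(d)//B3LYP-D3(BJ)/def2-SVP in the gas phase, in electronic energy, between the separate, relaxed molecules of the two sides. The last entry is a -50.5 kcal/mol reaction energy at M06-2X/6-31G(d)//B3LYP-D3(BJ)/def2-SVP in the gas phase, in electronic energy, between the separate, relaxed molecules of the two sides. Outside that comparison, ωB97M-V/def2-TZVP, which benchmarks usually find more accurate, gives this step a barrier of 15.2 kcal/mol and a reaction energy of -45.2 kcal/mol on the same geometries.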